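Start with what you can read off the drawing: `CO[B:2](OC)[C@@H:8]1[CH:4]=[CH:7][CH:6]=[C:1]1Br>>CO[B:2](OC)[C@H:4]1[CH:8]=[C:1](Br)[CH:6]=[CH:7]1`. On the left, boron B2 carries two methoxy groups and stands on C8, a ring carbon that also holds a hydrogen. The ring has five carbons. On one side of C8 you find C1, which bears the bromine; on the other side you find C4, which bears a hydrogen. What changes on the right? Boron now stands on C4, and the bromine is still on C1. So B2-C8 breaks and B2-C4 forms. The double bonds have to move as well. C8-C1 rises to a double bond. C7-C6 rises to a double bond. C4-C7 drops to a single bond. C6-C1 drops to a single bond.

The step drawn here, read from left to right, is a [1,5]-sigmatropic shift of a boryl group around a cyclopentadiene ring.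

Where do the structures of the calculation come from? The saddle point and the minima on both sides were optimised at B3LYP-D3(BJ)/def2-SVP, in the gas phase, and every other level is a single point on those geometries. That leaves you two open questions. How high is the barrier at the geometry's own level? And what do the other levels give for this one saddle point?

Unless something else is named, barriers are counted from the reactant at its lowest located minimum and given in electronic energy, in the gas phase, at B3LYP-D3(BJ)/def2-SVP. Your starting figure from the calculation is a 14.8 kcal/mol barrier in electronic energy above the reactant at its lowest located minimum at B3LYP-D3(BJ)/def2-SVP in the gas phase. Take a second basis set next, and on the same geometries you get a 14.8 kcal/mol barrier in electronic energy above the reactant at its lowest located minimum at B3LYP-D3(BJ)/6-31G(d)//B3LYP-D3(BJ)/def2-SVP in the gas phase. Now move to a new name: here the calculation arrives at a 14.5 kcal/mol barrier in electronic energy above the reactant at its lowest located minimum at ωB97M-V/def2-TZVP//B3LYP-D3(BJ)/def2-SVP in the gas phase. The remaining level delivers a 14.7 kcal/mol barrier in electronic energy above the reactant at its lowest located minimum at ωB97X-D/def2-TZVP//B3LYP-D3(BJ)/def2-SVP in the gas phase.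

And the far end of the path, the product? At the geometry's own level you get a reaction energy of -0.7 kcal/mol in electronic energy between the reactant and the product, each at its lowest located minimum at B3LYP-D3(BJ)/def2-SVP in the gas phase. The second basis set brings a reaction energy of -1.5 kcal/mol in electronic energy between the reactant and the product, each at its lowest located minimum at B3LYP-D3(BJ)/6-31G(d)//B3LYP-D3(BJ)/def2-SVP in the gas phase. The next level, on the same geometries, comes to a reaction energy of -1.0 kcal/mol in electronic energy between the reactant and the product, each at its lowest located minimum at ωB97M-V/def2-TZVP//B3LYP-D3(BJ)/def2-SVP in the gas phase. The remaining one gives a reaction energy of -1.5 kcal/mol in electronic energy between the reactant and the product, each at its lowest located minimum at ωB97X-D/def2-TZVP//B3LYP-D3(BJ)/def2-SVP in the gas phase.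

Now go back to the barrier. How far does each level stand from the geometry's own level? Keep the same order as before, beginning with the second basis set: from B3LYP-D3(BJ)/def2-SVP to B3LYP-D3(BJ)/6-31G(d)//B3LYP-D3(BJ)/def2-SVP the barrier, counted from the reactant at its lowest located minimum, moves by 0.0 kcal/mol: the two values count as about the same; both barriers are in electronic energy in the gas phase. On to the next level: from B3LYP-D3(BJ)/def2-SVP to ωB97M-V/def2-TZVP//B3LYP-D3(BJ)/def2-SVP the barrier, counted from the reactant at its lowest located minimum, moves by 0.3 kcal/mol: the two values count as about the same; both barriers are in electronic energy in the gas phase. And for the remaining level, from B3LYP-D3(BJ)/def2-SVP to ωB97X-D/def2-TZVP//B3LYP-D3(BJ)/def2-SVP the barrier, counted from the reactant at its lowest located minimum, moves by 0.1 kcal/mol: the two values count as about the same; both barriers are in electronic energy in the gas phase.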